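In the reaction `C=[C:8]1[O:5][C:2](=O)[C@:9]1(C)c1ccncc1>>C=[C:8]=[O:5].C[C:9](c1ccncc1)=[C:2]=O`, a methyl group and a pyridine ring sit on C9, a methylene group is doubly bonded to C8, and a carbonyl oxygen sits on C2. As drawn, from left to right, this step is a [2+2] cycloreversion of a 4-alkylidene beta-lactone to two ketenes. The reactant `C=[C:8]1[O:5][C:2](=O)[C@:9]1(C)c1ccncc1` is built on a four-membered ring of three carbons and one oxygen. Within that ring, O5 links C8 to C2, and C9 is bonded to both C2 and C8. C2 and O5 make up the ester linkage of the ring. The pyridine nitrogen stands opposite the ring carbon bonded to C9, and C9 has a defined configuration as drawn. The product side holds two separate molecules, both ketenes. In `C=[C:8]=[O:5]`, C8 carries the methylene group and is doubly bonded to O5. In `C[C:9](=[C:2]=O)c1ccncc1`, C9 is a doubly bonded carbon with no defined configuration, and C2 lies between C9 and the oxygen that it carried in the reactant. No two atoms are bonded on the product side that were unbonded in the reactant. C9-C8 is lost, and C2-O5 is lost, two opposite edges of the ring. O5-C8 rises to a double bond, and C9-C2 rises to a double bond. The energies are electronic, in the gas phase; by reaction energy is meant the difference between the separate, relaxed molecules of the two sides; only the level of the energy changes: the geometries are those of B3LYP-D3(BJ)/def2-SVP. The reaction energy of this step is 19.3 kcal/mol at B3LYP/def2-SVP, 24.8 kcal/mol at B3LYP-D3(BJ)/def2-SVP, a shift of +5.5 kcal/mol. Among the 54 steps counted for this class, shifts run from +3.2 kcal/mol to +5.5 kcal/mol in eight cases of ten, with a median of +3.9 kcal/mol; this step, one of those counted, lies at the upper end of that span. For a further step of this class, add 3.9 kcal/mol to the value at B3LYP/def2-SVP, and the result estimates its reaction energy at B3LYP-D3(BJ)/def2-SVP, with a margin of 1.6 kcal/mol, as far as that span reaches from the median; the margin is on the shift between the two levels alone, not on how accurate either level is. For this step the rule yields 19.3 kcal/mol plus 3.9 kcal/mol, that is 23.2 kcal/mol; the calculation at B3LYP-D3(BJ)/def2-SVP has 24.8 kcal/mol; 1.6 kcal/mol apart, inside the margin.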